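In `C=[C:4](O)[N:2](N)[C:9](=O)[OH:7]>>C=[C:4](O)[OH:7].N[N:2]=[C:9]=O`, C4-O7 forms, N2-C4 breaks and C9-O7 breaks. The steps classed with this one are steps that start from one molecule, taken from two public data sets and computed anew; they share one pattern of bonds with it: a carbon-oxygen bond forms, a carbon-nitrogen bond breaks, a carbon-oxygen bond breaks and a carbon-nitrogen single bond becomes a double bond. The class takes in which changing bonds share an atom and leaves out all else in a structure; in size the members go up to 10 non-hydrogen atoms.

What is the starting molecule? It is a branched open chain built around N2, which carries an amino group, C4 and C9. C4 bears a methylene end through a double bond, a hydroxyl group and N2. C9 bears a doubly bonded oxygen, the hydroxyl oxygen O7 and N2.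

Which atoms change partners? O7 starts on C9 and ends on C4, with its hydrogen still attached. N2-C9 rises to a double bond.

What do the reacting atoms form at the saddle point? C4, N2, C9 and O7 form a ring of four atoms there.

What comes out? Two molecules leave the step. In `C=[C:4](O)[OH:7]`, C4 now bears two hydroxyl groups beside its methylene end. In `N[N:2]=[C:9]=O`, an isocyanate, N2 now bears the amino group and a double bond to C9, and C9 has double bonds to N2 and to oxygen.

B3LYP-D3(BJ)/def2-SVP, gas phase, for energies, geometries and harmonic frequencies alike; in this class one molecule passes through the saddle point, and both barriers count from the minimum at the reactant end of the path. No vibration is ever at rest; what all of them keep at absolute zero is the zero-point energy, and its change enters the barrier. -3.2 kcal/mol: that is the correction of this step, whose barrier is 77.4 kcal/mol in electronic energy and 74.2 kcal/mol with zero-point energy. -3.2 kcal/mol is the median correction over 134 of the class's steps, and -4.0 kcal/mol to -2.3 kcal/mol holds four in five of them; the step told here lies inside that range. An estimate for a further step of the class: its electronic barrier with 3.2 kcal/mol taken off, give or take 0.9 kcal/mol; at least four counted steps in five bear that out. Checked on this step itself: 74.2 kcal/mol from the rule, 74.2 kcal/mol from the calculation, a distance of 0.0 kcal/mol, inside the margin.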